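The forecaster had the drawn structures and the list of bonds that change, and it had no number from the calculation. The drawing is this: `CC(C)(C)O[C@@:8](Oc1ccccc1)([N@@H+:11]1CC=CC[C@@H]1c1cccnc1)[O-:3].c1[c:9]([nH:2]ccc1)=[O:7]>>CC(C)(O[C@:8](Oc1ccccc1)([OH:3])[N:11]1CC=CC[C@@H]1c1cccnc1)C.c1c[n:2][c:9](cc1)[OH:7]`. The step is a proton relay through 2-pyridone which converts a zwitterionic tetrahedral adduct into the neutral form.

In the substrate `CC(C)(C)O[C@@:8]([O-:3])(Oc1ccccc1)[N@@H+:11]1CC=CC[C@@H]1c1cccnc1`, C8 carries a tert-butoxy group, a phenoxy group, O3 and N11. O3 bears a negative charge, and N11 bears a positive charge and H11. In the pyridone `c1cc[c:9]([nH:2]c1)=[O:7]`, N2 carries H2, and the neighbouring C9 carries O7 as a carbonyl oxygen. In the products, O3 carries the former H2, O7 carries the former H11, and N11 and N2 carry no hydrogen and no charge. The tert-butoxy and phenoxy groups appear unchanged on both sides. Two bonds form, O3-H2 and H11-O7, and two break, N11-H11 and N2-H2.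

The forecaster reasoned that the substrate should carry its separated charges with nothing around it to ease them. The forecaster judged O3 to be a very strong base. It reasoned that N11 should be strongly acidic because it sits on a carbon bearing three oxygens. The forecaster expected both proton shifts to run strongly downhill. It argued that neutralising the charges should release far more energy than the pyridone would spend on changing its form. The forecaster pictured the pyridone edge lying across the bridge of the substrate, with the reactants tightly bound and little reorganisation left to do. It concluded that the barrier should be very low. The forecaster reasoned that so strongly downhill a step should have a transition state early for H11. It expected N11-H11 to be stretched only moderately. It expected a tight contact to keep N11 and O7 close, with H11 near O7.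

Turning to the calculation, barriers count from the starting minimum, in gas-phase electronic energy, unless noted; at the start of the path the molecules lie together as a single complex. Both geometries and energies were taken from OrbMol v2, which is a neural network potential.

This step has a 6.8 kcal/mol barrier. The blind guess of 3.0 kcal/mol for the barrier proved 3.8 kcal/mol too low. The balance of the step comes out as a -0.3 kcal/mol reaction energy between the minima at either end, with the products still together as one complex. At this level and between these minima, the step is less downhill than the forecaster expected. The barrier rests on a single initial conformer.

Now the protons themselves. The bonds that break show N11-H11 at 1.05 Å at the reactant end and N2-H2 at 1.04 Å at the path's reactant end. H2 sits with N2-H2 of length 1.41 Å at the saddle point and O3-H2 at 1.12 Å in the transition state. For comparison, the two finished bonds have an O3-H2 distance of 1.00 Å at the path's product end and H11-O7 at 0.99 Å at the product end. GFN2-xTB supplied the Wiberg bond orders. In those terms, H2 shows N2-H2 with a bond order of 0.30 in the transition structure and O3-H2 with a bond order of 0.56. The neighbouring carbon-oxygen bonds show C8-O3 with a bond order of 1.11 and O7-C9 with a bond order of 1.36. H11 shows N11-H11 with a bond order of 0.65 and H11-O7 with a bond order of 0.24.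

The nitrogen side of H11 comes to N11-H11 at 1.13 Å in the transition state. The guess of 1.20 Å for N11-H11 proved 0.07 Å too long. The oxygen side of H11 has H11-O7 at 1.43 Å at the saddle point. The guess of 1.33 Å for H11-O7 turned out 0.10 Å too short. The potential stands in for ωB97M-V with def2-TZVPD. A correction fitted to DFT on like steps lowered the energy of the saddle point by three tenths of a kcal/mol.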